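`Br/[CH:8]=[CH:3]/[CH:5]=[CH2:4].CC(C)[CH:9]=[O:2]>>CC(C)[C@@H:9]1[CH2:4][CH:5]=[CH:3][C@@H:8](Br)[O:2]1`

`Br/[CH:8]=[CH:3]/[CH:5]=[CH2:4].C1CC1[CH:9]=[O:2]>>Br[C@@H:8]1[CH:3]=[CH:5][CH2:4][C@@H:9](C2CC2)[O:2]1`

The two reactions drawn here belong to one class: read from left to right, each is a hetero-Diels-Alder reaction of a diene with a heterodienophile.

The diene is the same in the isopropyl member and the cyclopropyl member: a four-carbon chain with double bonds C3-C8 and C4-C5, joined through the single bond C5-C3, and one bromine on the end carbon C8. C4, the other end, is a bare methylene. The partner in each is an aldehyde, with C9 as the carbonyl carbon and O2 as its oxygen. Two new bonds form in both reactions: C4-C9 and C8-O2. No bond breaks outright. C5-C3 rises to a double bond, C4-C5 drops to a single bond, C3-C8 drops to a single bond, and C9-O2 drops to a single bond. The one change from member to member is the group on C9: isopropyl in the isopropyl member, cyclopropyl in the cyclopropyl member. That group sits directly on an atom of a new bond, C4-C9. Each product is a six-membered ring holding one oxygen, running O2, C8, C3, C5, C4, C9, with C5-C3 as its double bond. Bromine stays on C8 and the varied group on C9, both ring carbons bonded to O2.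

A gap is called only where it is larger than 1.0 kcal/mol; the energies at both levels rest on the geometries optimised at B3LYP-D3(BJ)/def2-SVP; the barriers are given in electronic energy, in the gas phase; the two barriers have the same kind of zero: the separated molecules.

At B3LYP-D3(BJ)/def2-SVP the barrier is 22.4 kcal/mol for the isopropyl member and 25.5 kcal/mol for the cyclopropyl member; the isopropyl member's is the lower by 3.1 kcal/mol.

At B3LYP-D3(BJ)/def2-TZVP the calculation gives 25.6 kcal/mol for the isopropyl member and 28.0 kcal/mol for the cyclopropyl member: the two lie 2.4 kcal/mol apart, and the isopropyl member has the lower barrier.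

From B3LYP-D3(BJ)/def2-SVP to B3LYP-D3(BJ)/def2-TZVP the isopropyl member's barrier moves by +3.2 kcal/mol and the cyclopropyl member's by +2.5 kcal/mol; the cyclopropyl member's barrier less the isopropyl member's makes a gap of +3.1 kcal/mol before the change and of +2.4 kcal/mol after, a move of 0.7 kcal/mol.

Taking the counted pairs of the class together, 509 pairs of 516 reactions, 3.8 kcal/mol is the median size of a barrier's move and 0.3 kcal/mol that of a gap's; eight of ten gaps move by 0.9 kcal/mol or less; the order that is called at B3LYP-D3(BJ)/def2-SVP, in 357 pairs, stands at B3LYP-D3(BJ)/def2-TZVP in 334, is turned round in 1 and is too close to call in 22; this pair is one of those counted.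

As for a further pair of this class, the estimate of the gap at B3LYP-D3(BJ)/def2-TZVP is the gap at B3LYP-D3(BJ)/def2-SVP, to within 0.9 kcal/mol in eight cases of ten; against a gap's 0.3 kcal/mol, a barrier's own median move is 3.8 kcal/mol: twice as much or more; these numbers are on the change of level alone, not on how true either level is.

For this pair the gap's move is 0.7 kcal/mol: within the 0.9 kcal/mol that covers eight cases of ten; and the order stands: the lower barrier is the isopropyl member's at B3LYP-D3(BJ)/def2-SVP and at B3LYP-D3(BJ)/def2-TZVP.

How often such an estimate holds was counted on some computed cases of the class; for further cases it may hold less often.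

The members are compared by their exo transition states, and the endo ones are left out.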